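Let us start with the bonds that change, read straight off the drawing: `CC1=NN[C:5]([OH:3])([CH3:2])C1>>CC1=NN[C:5](=[O:3])C1.[CH4:2]`. On the left we have a five-membered ring holding two adjacent nitrogens, with one ring carbon bearing both a hydroxyl group and a methyl group. On the right that carbon is a carbonyl carbon and methane stands apart. C2-H3 forms, O3-H3 breaks and C5-C2 breaks, and the reacting atoms make a ring of four atoms at the transition state. For the methane and the pyrazolone, the product end of the path is one complex in which the product molecules lie side by side.

The Wiberg bond orders (IAO basis, at B3LYP-D3(BJ)/def2-SVP) of the bonds that change, each at the reactant end of the path, at the transition state and at the product end: C2-H3 0.00, 0.29, 0.97; O3-H3 0.87, 0.44, 0.00; C5-C2 0.99, 0.28, 0.00; C5-O3 0.96, 1.17, 1.75.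

C5-C2 is the bond between the ring carbon and its methyl group, and C2-H3 joins that methyl carbon to the hydroxyl hydrogen; among the bonds that form or break the one furthest along at the transition state is C5-C2, which breaks, at 71% of its change in bond order; the one least far along is C2-H3, which forms, at 30%.

Again reactant end, transition state, product end of the path: the named atoms' IAO charges, at B3LYP-D3(BJ)/def2-SVP, in e: H3 0.33, 0.33, 0.14; O3 -0.53, -0.57, -0.46; C5 0.32, 0.45, 0.41; C2 -0.41, -0.72, -0.54.

C2 is the methyl carbon, bonded to the ring on the left and to H3 in methane on the right, and at the transition state C2 is more negative than at the reactant end of the path, by 0.31 e, and than at the product end, by 0.18 e. C5 is the ring carbon that sits between the ring nitrogen, the ring methylene group, the hydroxyl oxygen and the methyl group, and among the named atoms C5 has become more positive by 0.13 e on the way to the transition state, more than any other. Taken together, the named atoms bear more charge, whatever its sign, at the transition state than at either end of the path.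

The Wiberg orders of an atom's own changing bonds, summed at the reactant end of the path, then at the transition state, then at the product end: C2 (C2-H3 and C5-C2): 0.99, 0.57, 0.97, with its lowest value at the transition state; C5 (C5-C2 and C5-O3): 1.95, 1.45, 1.75, with its lowest value at the transition state.

Lowest at the transition state, by 0.10 or more against both ends, in 95, neither lowest nor highest by that much in 5, highest in 0: that is how the sum of the orders of an atom's changing bonds stands in every 100 named atoms, in the steps computed for this set as this one was, that have two or more such bonds and are more negative at the transition state than at either end of the path; C2 is among the 95 with the lowest sum at the transition state.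

For the transfer of H3 from the hydroxyl oxygen to the departing methyl carbon through that four-atom ring, the calculation gives a 72.8 kcal/mol barrier in electronic energy above the minimum at the reactant end of the path at ωB97M-V/def2-TZVP//B3LYP-D3(BJ)/def2-SVP in the gas phase.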